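`C[Se@@:7](=[O:2])[C:9](C)(C)[CH2:4]CC(=O)C(F)(F)F`

What does this step do to its atoms, and how high is its barrier?

Look first at the groups around the reacting atoms: Se7 carries a methyl group, the doubly bonded oxygen O2 and the carbon C9, as drawn in `C[Se@@:7](=[O:2])[C:9](C)(C)[CH2:4]CC(=O)C(F)(F)F>>C[Se:7][OH:2].C[C:9](C)=[CH:4]CC(=O)C(F)(F)F`. The step drawn here, read from left to right, is a selenoxide syn elimination.

C9 bears two methyl groups besides its bonds to Se7 and C4. Next to it, C4 is a methylene carbon, and H4 is one of its two hydrogens. From C4 the chain runs through one further methylene group to a ketone carbonyl, whose carbon carries a trifluoromethyl group.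

The one reactant gives two products. C4-H4 breaks and H4-O2 forms, and C9-Se7 breaks as well. In the small selenium product, Se7 bears the methyl group and O2, which is now a hydroxyl oxygen holding the former H4. In the other product, C4-C9 rises to a double bond: C9 bears two methyl groups, and C4 bears one hydrogen and the chain ending in the trifluoromethyl ketone.

On geometries from B3LYP-D3(BJ)/def2-SVP throughout: electronic energies in the gas phase, with barriers from the reactant at its lowest located minimum. The barrier of this step: 16.9 kcal/mol at B3LYP-D3(BJ)/def2-SVP; 25.3 kcal/mol at ωB97M-V/def2-TZVP; the move, +8.4 kcal/mol. Computed alike, 151 steps of its class show a median move of +7.8 kcal/mol; eight of ten of those steps lie between +6.2 kcal/mol and +9.4 kcal/mol: this step lies inside that span. The class's median added to the barrier at B3LYP-D3(BJ)/def2-SVP estimates the barrier at ωB97M-V/def2-TZVP for a next step computed alike, 1.6 kcal/mol being the allowance: no fewer than eight of ten counted steps lay within the allowance. If nothing is added, this step's barrier at B3LYP-D3(BJ)/def2-SVP is 8.4 kcal/mol off the one at ωB97M-V/def2-TZVP; counting the median in, the sum is 24.7 kcal/mol, the distance 0.6 kcal/mol: within the allowance. This step is itself among the 151 steps counted.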